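The reaction as drawn is `COC(=O)CC[S:4]C.C/C=C/[CH2:5][Br:1]>>C/C=C/[CH2:5][S@@+:4](C)CCC(=O)OC.[Br-:1]`. On the left, S4 carries a methyl group and a chain of two methylene groups that ends in a methyl ester. C5 is a methylene carbon that bears Br1 and is joined to the alkene, whose far end carries a methyl group. On the right, S4 bears three carbon groups and a formal positive charge, and Br1 stands alone as an anion. The S4-C5 bond forms and the C5-Br1 bond breaks.

As drawn, from left to right, this step is a bimolecular alkylation of a sulfide by an alkyl halide to a sulfonium salt.

What would one expect from these structures? The forecaster reasoned that the double bond next to C5 would ease the attack relative to a plain primary bromide. Bromide should be a good leaving group. It reasoned that sulfur would be a soft partner for a soft allylic carbon. The distant ester group should dampen the sulfur only marginally. The barrier should then sit somewhat below that of an ordinary primary bromide with a sulfide. The forecaster reasoned that making ions from neutral molecules would be costly without a medium, and that the polar continuum would recover that cost. It expected a reaction energy on the downhill side.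

How high is the saddle point? Barriers are counted from the separated molecules; unless something else is named they are given in electronic energy, in a conductor-like polarizable continuum model of acetonitrile, at ωB97M-V/def2-TZVP//B3LYP-D3(BJ)/ma-def2-SVP (with p functions on hydrogen); the geometries were optimised in that medium too. On this footing the calculation gives a barrier of 12.6 kcal/mol in electronic energy above the separated molecules at ωB97M-V/def2-TZVP//B3LYP-D3(BJ)/ma-def2-SVP (with p functions on hydrogen) in a conductor-like polarizable continuum model of acetonitrile. The blind forecast of 19.0 kcal/mol for the barrier in electronic energy above the separated molecules at ωB97M-V/def2-TZVP//B3LYP-D3(BJ)/ma-def2-SVP (with p functions on hydrogen) in a conductor-like polarizable continuum model of acetonitrile came out 6.4 kcal/mol too high.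

What happens to that number when the kind of energy changes? Adding zero-point energy gives a barrier of 13.0 kcal/mol in electronic energy with zero-point energy above the separated molecules at ωB97M-V/def2-TZVP//B3LYP-D3(BJ)/ma-def2-SVP (with p functions on hydrogen) in a conductor-like polarizable continuum model of acetonitrile. Enthalpy comes with a barrier of 13.2 kcal/mol in enthalpy above the separated molecules at ωB97M-V/def2-TZVP//B3LYP-D3(BJ)/ma-def2-SVP (with p functions on hydrogen) in a conductor-like polarizable continuum model of acetonitrile. The next kind brings a barrier of 24.1 kcal/mol in free energy (harmonic, 1 atm) above the separated molecules at ωB97M-V/def2-TZVP//B3LYP-D3(BJ)/ma-def2-SVP (with p functions on hydrogen) in a conductor-like polarizable continuum model of acetonitrile. Treating the low modes after Grimme gives a barrier of 26.0 kcal/mol in free energy (low modes after Grimme, 1 atm) above the separated molecules at ωB97M-V/def2-TZVP//B3LYP-D3(BJ)/ma-def2-SVP (with p functions on hydrogen) in a conductor-like polarizable continuum model of acetonitrile.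

One choice remains, the standard state. The standard state of a free energy for dissolved molecules is the reference concentration or reference pressure at which each species is counted. Harmonic modes at the molar reference give a barrier of 22.2 kcal/mol in free energy (harmonic, 1 M) above the separated molecules at ωB97M-V/def2-TZVP//B3LYP-D3(BJ)/ma-def2-SVP (with p functions on hydrogen) in a conductor-like polarizable continuum model of acetonitrile. The low modes after Grimme at that reference give a barrier of 24.1 kcal/mol in free energy (low modes after Grimme, 1 M) above the separated molecules at ωB97M-V/def2-TZVP//B3LYP-D3(BJ)/ma-def2-SVP (with p functions on hydrogen) in a conductor-like polarizable continuum model of acetonitrile.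

Does the method matter on fixed geometries? The same structures can be taken through several levels. The barrier in electronic energy above the separated molecules in a conductor-like polarizable continuum model of acetonitrile, always with the saddle point and the minima on both sides as optimised at B3LYP-D3(BJ)/ma-def2-SVP (with p functions on hydrogen), comes to 3.3 kcal/mol at B3LYP-D3(BJ)/ma-def2-SVP (with p functions on hydrogen), 4.8 kcal/mol at B3LYP-D3(BJ)/def2-TZVP, 9.3 kcal/mol at PBE0-D3(BJ)/def2-TZVP and 12.6 kcal/mol at ωB97M-V/def2-TZVP.

What does the continuum itself contribute? Three media can be set side by side on those geometries. For the first, going from the gas phase to a conductor-like polarizable continuum model of dichloromethane at B3LYP-D3(BJ)/ma-def2-SVP (with p functions on hydrogen), both on the geometries optimised in a conductor-like polarizable continuum model of acetonitrile, in electronic energy, lowers the barrier, counted from the separated molecules, by 9.3 kcal/mol. For the second, going from the gas phase to a conductor-like polarizable continuum model of acetonitrile at B3LYP-D3(BJ)/ma-def2-SVP (with p functions on hydrogen), both on the geometries optimised in a conductor-like polarizable continuum model of acetonitrile, in electronic energy, lowers the barrier, counted from the separated molecules, by 10.6 kcal/mol. For the third, going from the gas phase to a conductor-like polarizable continuum model of water at B3LYP-D3(BJ)/ma-def2-SVP (with p functions on hydrogen), both on the geometries optimised in a conductor-like polarizable continuum model of acetonitrile, in electronic energy, lowers the barrier, counted from the separated molecules, by 10.8 kcal/mol.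

Where does the step lead? The path closes with a -9.4 kcal/mol reaction energy in electronic energy between the minima at the two ends of the path at ωB97M-V/def2-TZVP//B3LYP-D3(BJ)/ma-def2-SVP (with p functions on hydrogen) in a conductor-like polarizable continuum model of acetonitrile. The geometry's own level gives a -9.4 kcal/mol reaction energy in electronic energy between the minima at the two ends of the path at B3LYP-D3(BJ)/ma-def2-SVP (with p functions on hydrogen) in a conductor-like polarizable continuum model of acetonitrile. The separate molecules show a -7.5 kcal/mol reaction energy in electronic energy between the separate, relaxed molecules of the two sides at ωB97M-V/def2-TZVP//B3LYP-D3(BJ)/ma-def2-SVP (with p functions on hydrogen) in a conductor-like polarizable continuum model of acetonitrile. The blind forecast of -8.0 kcal/mol for the reaction energy in electronic energy between the separate, relaxed molecules of the two sides at ωB97M-V/def2-TZVP//B3LYP-D3(BJ)/ma-def2-SVP (with p functions on hydrogen) in a conductor-like polarizable continuum model of acetonitrile came out 0.5 kcal/mol too low, which counts as a hit.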